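`COCc1ccc([C:8]#[N+:1][S-:2])cc1.C[CH:6]=[CH2:5]>>COCc1ccc([C:8]2=[N:1][S:2][CH2:5][C@@H:6]2C)cc1`

`O=Cc1ccc([C:8]#[N+:1][S-:2])cc1.C[CH:6]=[CH2:5]>>C[C@@H:6]1[C:8](c2ccc(C=O)cc2)=[N:1][S:2][CH2:5]1`

One class holds both reactions shown: taken from left to right as drawn, either one is a 1,3-dipolar cycloaddition of a nitrile sulfide to an alkene.

The methoxymethyl member and the formyl member both have propene on the left-hand side, with C6 carrying the methyl group and C5 forming the methylene end. Beside it stands a nitrile sulfide with the chain C8, N1, S2, in which N1 bears a formal positive charge and S2 a formal negative charge. C8 is bonded to a benzene ring. The right-hand side of each member is one molecule, and that molecule holds a five-membered ring. This ring runs from C8 through N1, S2, C5 and C6 back to C8. The right-hand side has two bonds that the left-hand side lacks, in both members: C8-C6 forms, and S2-C5 forms. C8-N1 drops to a double bond, and C6-C5 drops to a single bond. The formal charges on N1 and S2 are gone. The one changed group is bonded to the benzene ring, at the carbon para to the ring carbon that holds C8. It is a methoxymethyl group in the methoxymethyl member and a formyl group in the formyl member. It keeps this position on both sides of each reaction, neither on an atom whose bonds change nor next to one, with the benzene ring between it and C8.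

The four reaction energies are computed at B3LYP-D3(BJ)/def2-SVP for the gas phase; one definition serves both members: right-hand side less left-hand side, taken between the separate, relaxed molecules of the two sides; neither kind of energy has structures of its own: structures and harmonic frequencies are those of B3LYP-D3(BJ)/def2-SVP; lower means further towards the negative; at 1.0 kcal/mol or less apart, two reaction energies are too close to call; each free energy is that of ideal gases at 1 atm and 298.15 K; a product that is one molecule has less free motion than the two reactants had, and only the free energy counts that loss of entropy.

The methoxymethyl member has a reaction energy of -43.6 kcal/mol in electronic energy, the formyl member one of -44.8 kcal/mol: a difference of 1.2 kcal/mol, and the formyl member lies lower.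

The reaction energies in free energy are -25.6 kcal/mol (the methoxymethyl member) and -26.9 kcal/mol (the formyl member); the two differ by 1.3 kcal/mol, with the formyl member the lower.

Subtracting the methoxymethyl member's reaction energy from the formyl member's gives the energy of a formal exchange: the formyl member's reaction forwards, the methoxymethyl member's backwards.

The methoxymethyl member's reaction energy shifts by +18.0 kcal/mol between electronic energy and free energy; the formyl member's shifts by +17.9 kcal/mol; that takes the difference from -1.2 kcal/mol to -1.3 kcal/mol: a change of 0.1 kcal/mol.

For this class the count runs over 1,131 pairs, which draw on 621 reactions: the median shift of a reaction energy is 17.4 kcal/mol in size, the median change of a difference 0.7 kcal/mol; eight in ten differences change by 1.4 kcal/mol or less; ranking is possible in electronic energy for 879 pairs: in free energy the ranking comes out the same in 802, opposite in none, too close to call in 77; that count includes this pair.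

If the pair is a new one of this class, estimate the difference in free energy by the one in electronic energy; eight times out of ten the two lie within 1.4 kcal/mol; the ranking is kept in 802 of 879 ranked pairs; for a single reaction energy the median shift is 17.4 kcal/mol, two times the difference's 0.7 kcal/mol or more; the accuracy of the harmonic treatment is not what these counts test.

The rule, applied to this pair, misses by 0.1 kcal/mol, within the 1.4 kcal/mol allowed; the ranking is the same both times: the formyl member lies lower in electronic energy and in free energy.

How often such an estimate holds was counted on some computed cases of the class; for further cases it may hold less often.

On the same geometries the more reliable ωB97M-V/def2-TZVP gives electronic reaction energies of -51.5 kcal/mol for the methoxymethyl member and -53.2 kcal/mol for the formyl member.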